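Begin at the reactant end of the path, before any bond has started to change, and you have two separate molecules in front of you. The whole step, with its reacting atoms labelled, runs `CC(=O)[C:5]#[N+:2][N-:9]C.CN(C)C(=O)[C:4]#[N:3]>>CC(=O)[c:5]1[n:2][n:9](C)[c:4](C(=O)N(C)C)[n:3]1`. What stands on the left? One partner is `C[N-:9][N+:2]#[C:5]C(C)=O`, with the reacting chain C5, N2 and N9. The other partner is `CN(C)C(=O)[C:4]#[N:3]`, with the reacting atoms C4 and N3. On the right stands one molecule, `CC(=O)c1nc(C(=O)N(C)C)n(C)n1`. As drawn, from left to right, this step is a 1,3-dipolar cycloaddition of a nitrile imine to a nitrile.

Look closely at the nitrile imine. C5 is joined to N2 by a triple bond as drawn, N2 carries the formal plus charge, and N9, joined to N2 by a single bond, carries the formal minus charge. What sits on these atoms? C5 bears an acetyl group, so a ketone carbonyl stands right next to the reacting carbon. N9 bears a methyl group. N2 has no substituent at all, just its two neighbours in the chain.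

And the nitrile? C4 and N3 share a triple bond as drawn. C4 bears a dimethylamide group, attached through its carbonyl carbon, and N3 is the bare end of the cyano group.

What has to happen to get from left to right? Two new bonds form. C5-N3 is one new bond: the acetyl-bearing carbon of the nitrile imine joins the nitrogen of the nitrile. N9-C4 is the other new bond: the methyl-bearing nitrogen joins the carbon that bears the amide. No bond breaks in this step. Two bonds go down in order: C5-N2 and N3-C4, each drawn triple on the left and drawn as a ring bond on the right.

Now walk round the product: C5, N2, N9, C4, N3, and back to C5. That is a five-membered ring of two carbons and three nitrogens. Which atom lies between which? C5 lies between N2 and N3, and C4 lies between N9 and N3. The acetyl group stays on C5, the methyl group on N9 and the dimethylamide group on C4, while N2 and N3 carry no substituent.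

A bond's progress is the share made of its change in Wiberg bond order from end to end of the path; the energies, electronic, in the gas phase, at B3LYP-D3(BJ)/def2-SVP, count from the complex of the two partners. 11.0 kcal/mol up to the saddle point, -75.8 kcal/mol from end to end of the path. At the saddle point C5-N3 measures 2.09 Å (bond order 0.28) and N9-C4 measures 2.34 Å (bond order 0.17). There the two forming bonds have come 17% of their way on the mean; in its class, 47 steps computed alike, the median is 17% and eight of ten lie between 15% and 18%: this step lies at that median. Of these steps the half with a reaction energy of -78.0 kcal/mol or under has its saddle points at a median of 17%, the other half at 17%: within a point of each other: in this class the two halves do not part; this step is of the less downhill half. Three classes computed alike, in the order of their median reaction energies, each with that median and with the median of how far the bonds have come at its saddle points: this step's class, 47 steps: -78.0 kcal/mol, 17%; a hetero-Diels-Alder reaction of a diene with a heterodienophile, 617 steps: -15.4 kcal/mol, 43%; a 1,3-shift of a silyl group from nitrogen to oxygen, 90 steps: +4.7 kcal/mol, 50%. A next step of this step's class has 2 points to allow for around the class's median: eight of ten or more of its steps keep within that.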